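`Fc1cccc([N:4]=[N+:3]=[N-:8])c1.O=C(C(F)(F)F)[CH:9]=[CH2:6]>>O=C(C(F)(F)F)[C@H:9]1[N:4](c2cccc(F)c2)[N:3]=[N:8][CH2:6]1`

`Fc1cccc([N:4]=[N+:3]=[N-:8])c1.N#CC[CH:9]=[CH2:6]>>N#CC[C@H:9]1[N:4](c2cccc(F)c2)[N:3]=[N:8][CH2:6]1`

As drawn, from left to right, either reaction is a 1,3-dipolar cycloaddition of an azide to an alkene.

The trifluoroacetyl member and the cyanomethyl member share the same azide, a phenyl ring with a fluorine atom meta to the azide chain. That chain runs N4, N3, N8: N4 is bonded to a ring carbon, N3 carries the formal positive charge, and the terminal N8 carries the formal negative charge. The two alkenes also share a common frame, a terminal methylene carbon, C6, double-bonded to C9, which carries one hydrogen and one substituent. In both reactions two bonds form, N4-C9 and N8-C6, and none breaks as drawn. C9-C6 drops to a single bond, and N4-N3 drops to a single bond. The one group that differs stands on C9, an atom that gains a bond to nitrogen. In the trifluoroacetyl member, this group is a ketone carbonyl whose carbon is bonded directly to C9 and also carries a trifluoromethyl group. In the cyanomethyl member, it is a methylene carbon bonded to C9 and carrying a cyano group. Each product is a neutral five-membered ring, a triazoline, made up of N4, N3, N8, C6 and C9. In that ring, N3 and N8 are joined by a double bond, N4 carries the fluorophenyl ring, C6 is a methylene carbon, and C9 keeps its hydrogen and its substituent outside the ring.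

A gap is called only where it is larger than 1.0 kcal/mol; the geometries come from B3LYP-D3(BJ)/def2-SVP for both levels; both members' barriers are counted from the separated molecules; the barriers are given in electronic energy, in the gas phase.

At B3LYP-D3(BJ)/def2-SVP one finds a barrier of 9.6 kcal/mol for the trifluoroacetyl member and of 12.0 kcal/mol for the cyanomethyl member; between the two lies a gap of 2.4 kcal/mol, the trifluoroacetyl member being the lower.

At B3LYP-D3(BJ)/def2-TZVP the calculation gives 14.6 kcal/mol for the trifluoroacetyl member and 15.8 kcal/mol for the cyanomethyl member; the trifluoroacetyl member's is the lower by 1.2 kcal/mol.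

The trifluoroacetyl member's barrier moves by +5.0 kcal/mol from B3LYP-D3(BJ)/def2-SVP to B3LYP-D3(BJ)/def2-TZVP, the cyanomethyl member's by +3.8 kcal/mol; with its sign, as the cyanomethyl member's barrier less the trifluoroacetyl member's, the gap reads +2.4 kcal/mol and then +1.2 kcal/mol: a move of 1.2 kcal/mol.

Among 648 counted pairs that 640 reactions of the class form, the median size of a barrier's move is 4.1 kcal/mol, that of a gap's move 0.5 kcal/mol; 1.0 kcal/mol or less is the move of eight gaps in ten; counted over the 382 pairs whose gap is called at B3LYP-D3(BJ)/def2-SVP: the same order at B3LYP-D3(BJ)/def2-TZVP in 316, the other order in none, too close to call in 66; the count takes in this pair too.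

Where a further pair of the class comes in, the gap at B3LYP-D3(BJ)/def2-SVP stands for the gap at B3LYP-D3(BJ)/def2-TZVP, give or take 1.0 kcal/mol in eight cases of ten; a barrier by itself moves by 4.1 kcal/mol in the median, at least twice as far as a gap (0.5 kcal/mol); the 1.0 kcal/mol comes from the spread of the gaps' moves and says nothing of the error of either level.

This pair's own move of the gap, 1.2 kcal/mol, lies beyond the 1.0 kcal/mol that covers eight cases of ten; and the order stands: the lower barrier is the trifluoroacetyl member's at B3LYP-D3(BJ)/def2-SVP and at B3LYP-D3(BJ)/def2-TZVP.

How often such an estimate holds was counted on some computed cases of the class; for further cases it may hold less often.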